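`C[C:9](=[S:1])[O:5][c:8]1ccc(C2CCC2)cc1`

Start with the left-hand structure. C9 carries three groups: a methyl group, the sulfur atom S1 bound by a double bond, and the oxygen atom O5 bound by a single bond. S1 has C9 as its sole neighbour. O5 has a second neighbour, C8, a carbon of a benzene ring. That benzene ring bears one further group, a cyclobutyl group, at the position opposite C8. A cyclobutyl group is a ring of four carbon atoms.

The reaction as drawn is `C[C:9](=[S:1])[O:5][c:8]1ccc(C2CCC2)cc1>>C[C:9]([S:1][c:8]1ccc(C2CCC2)cc1)=[O:5]`. On the right-hand side C8 is joined to S1, and O5 has C9 as its sole neighbour. C9 keeps its methyl group.

The step drawn here, read from left to right, is a 1,3 shift of an aryl group from oxygen to sulfur in O-aryl thiono compounds.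

Reading the two sides against each other, C8-S1 forms and C8-O5 breaks. The bonds at C9 change as well: O5-C9 rises to a double bond and C9-S1 drops to a single bond. The benzene ring, the cyclobutyl group and the methyl group stand the same on both sides as drawn.

What the structures leave open is what the change costs and where the atoms stand along the way. The setting, unless another is named: electronic energy, B3LYP-D3(BJ)/def2-SVP, the gas phase, with a barrier measured from the minimum at the reactant end of the path. Bond orders are Wiberg bond orders in the IAO basis. In the calculation, the path has a single stage.

The atom to watch is C8, with C8-S1 and C8-O5. Once 23% of the stretch of the path in which the bonds change lies behind, the electronic energy at B3LYP-D3(BJ)/def2-SVP in the gas phase has come to 31.4 kcal/mol above the minimum at the reactant end of the path; C8-S1 measures 2.45 Å (bond order 0.19), C8-O5 measures 1.63 Å (0.76).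

Where does the transition state lie? The transition state is reached at 49% of the stretch of the path in which the bonds change.

How high does it stand? The calculation finds a barrier that comes to 42.3 kcal/mol in electronic energy above the minimum at the reactant end of the path at B3LYP-D3(BJ)/def2-SVP in the gas phase. Beside it stands a barrier that comes to 44.5 kcal/mol in electronic energy above the minimum at the reactant end of the path at ωB97M-V/def2-TZVP//B3LYP-D3(BJ)/def2-SVP in the gas phase.

How far have the bond orders moved at the transition state? At the transition state the two forming and breaking bonds stand, on average, at 54% of their change in bond order; under 40% counts as early and over 60% as late, so it is central; the per cent of the stretch measures something else, the place on the way.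

S1 and O5 are again the atoms to look at, each by its bond to C8. Once 50% of the stretch of the path in which the bonds change lies behind, the electronic energy at B3LYP-D3(BJ)/def2-SVP in the gas phase has come to 42.3 kcal/mol above the minimum at the reactant end of the path; C8-S1 measures 2.29 Å (bond order 0.55), C8-O5 measures 1.89 Å (0.40).

At 50% of that stretch the path is not yet at its end: the energy there lies 53.4 kcal/mol above the minimum at the product end of the path. The step comes out with a reaction energy of -11.1 kcal/mol in electronic energy between the minima at the two ends of the path at B3LYP-D3(BJ)/def2-SVP in the gas phase.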